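Two bonds have to be made, and the drawing of the step names them: `CS(=O)(=O)[N:7]=[N+:6]=[N-:8].O=C1OC(=O)[CH:9]=[CH:5]1>>CS(=O)(=O)[N:7]1[N:6]=[N:8][C@@H:9]2C(=O)OC(=O)[C@H:5]12`. N7-C5 forms and N8-C9 forms. N7-N6 drops to a single bond, and C5-C9 drops to a single bond as well.

The step drawn here, read from left to right, is a 1,3-dipolar cycloaddition of an azide to an alkene.

What do the structures show? In the azide, N6 stands between N7 and N8, and the methanesulfonyl group stays bonded to N7 throughout. C5 and C9 are the two alkene carbons of the anhydride ring, and each of them carries one hydrogen and one carbonyl group. In the product, N7, N6, N8, C9 and C5 make up a new ring of five atoms, and this ring shares C5-C9 with the anhydride ring. At the transition state, the same reacting atoms form a ring of five atoms.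

Three questions remain open. How high is the saddle point between these structures? Does that height keep its value when the same structures are taken to other levels? And where does the step end?

The height comes first, and it needs a convention. Unless something else is named, barriers are counted from the separated molecules and given in electronic energy, in the gas phase, at ωB97M-V/def2-TZVP//B3LYP-D3(BJ)/def2-SVP. On that footing, the step has a barrier that comes to 19.1 kcal/mol above the separated molecules, in electronic energy at ωB97M-V/def2-TZVP//B3LYP-D3(BJ)/def2-SVP in the gas phase.

What happens to this value on the same geometries at other levels? One set of structures, the saddle point and the minima on both sides as optimised at B3LYP-D3(BJ)/def2-SVP, gives a barrier in electronic energy above the separated molecules in the gas phase of 10.9 kcal/mol at B3LYP-D3(BJ)/def2-SVP, 10.3 kcal/mol at PBE0-D3(BJ)/def2-SVP, 17.2 kcal/mol at ωB97X-D/6-311+G(d,p), 21.8 kcal/mol at ωB97X-D/def2-TZVP and 19.1 kcal/mol at ωB97M-V/def2-TZVP.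

How far does each of the others stand from the level that made the geometries? For the second value in that row, set against B3LYP-D3(BJ)/def2-SVP, PBE0-D3(BJ)/def2-SVP//B3LYP-D3(BJ)/def2-SVP moves the barrier, counted from the separated molecules, by 0.6 kcal/mol: the two values count as about the same; both barriers are in electronic energy in the gas phase. For the third value, set against B3LYP-D3(BJ)/def2-SVP, ωB97X-D/6-311+G(d,p)//B3LYP-D3(BJ)/def2-SVP raises the barrier, counted from the separated molecules, by 6.3 kcal/mol; both barriers are in electronic energy in the gas phase. For the fourth value, set against B3LYP-D3(BJ)/def2-SVP, ωB97X-D/def2-TZVP//B3LYP-D3(BJ)/def2-SVP raises the barrier, counted from the separated molecules, by 10.9 kcal/mol; both barriers are in electronic energy in the gas phase.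

That leaves the end of the path, with the new ring closed.

The step has a reaction energy of -9.6 kcal/mol between the minima at the two ends of the path, in electronic energy at B3LYP-D3(BJ)/def2-SVP in the gas phase.

The path shows a reaction energy of -14.6 kcal/mol between the minima at the two ends of the path, in electronic energy at ωB97M-V/def2-TZVP//B3LYP-D3(BJ)/def2-SVP in the gas phase.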